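In `C[C:6](C)=[CH:1][N+](=O)[O-]` the double bond joins C6 and C1: C6 carries two methyl groups, and C1 carries one hydrogen and the nitro group. In `C[C:7](=[O:10])[O:5][OH:3]` O3 carries H3 and is bonded to O5, and O5 stands on C7, which also holds a methyl group and the doubly bonded O10. The whole change is drawn as `C[C:6](C)=[CH:1][N+](=O)[O-].C[C:7](=[O:10])[O:5][OH:3]>>C[C:6]1(C)[C@H:1]([N+](=O)[O-])[O:3]1.C[C:7]([OH:10])=[O:5]`. The step drawn here, read from left to right, is an epoxidation of an alkene by a peracid (the Prilezhaev reaction). Three bonds form: C6-O3 and C1-O3 close a three-membered ring of C6, C1 and O3 in `C[C:6]1(C)[O:3][C@H:1]1[N+](=O)[O-]`, and H3-O10 is the new bond to hydrogen in `C[C:7](=[O:5])[OH:10]`. Two bonds break, O3-O5 and O3-H3. C6-C1 drops to a single bond, O5-C7 rises to a double bond, and C7-O10 drops to a single bond. O3 thus passes from O5 to the two alkene carbons, and H3 passes from O3 to O10.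

The saddle point of this step and the minima on both sides were optimised at B3LYP-D3(BJ)/def2-SVP. Every other level named below is a single-point energy on those structures. How high does the saddle point stand at the level of the optimisation? What barrier does each of the other levels assign to it? And what reaction energy does each level give for the step? What follows is electronic energy at B3LYP-D3(BJ)/def2-SVP in the gas phase, with each barrier counted from the separated molecules, wherever nothing else is named. For the optimised saddle point, the calculation gives a barrier of 15.7 kcal/mol at B3LYP-D3(BJ)/def2-SVP in the gas phase, in electronic energy, above the separated molecules. The first single point supplies a barrier of 20.5 kcal/mol at B3LYP/def2-SVP//B3LYP-D3(BJ)/def2-SVP in the gas phase, in electronic energy, above the separated molecules. The second supplies a barrier of 19.0 kcal/mol at PBE0-D3(BJ)/def2-SVP//B3LYP-D3(BJ)/def2-SVP in the gas phase, in electronic energy, above the separated molecules. The third, which also changes the basis set, supplies a barrier of 25.0 kcal/mol at ωB97X-D/6-311+G(d,p)//B3LYP-D3(BJ)/def2-SVP in the gas phase, in electronic energy, above the separated molecules.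

Now the reaction energy of the step as drawn. The level of the optimisation returns a reaction energy of -49.1 kcal/mol at B3LYP-D3(BJ)/def2-SVP in the gas phase, in electronic energy, between the separate, relaxed molecules of the two sides. The first single point returns a reaction energy of -49.0 kcal/mol at B3LYP/def2-SVP//B3LYP-D3(BJ)/def2-SVP in the gas phase, in electronic energy, between the separate, relaxed molecules of the two sides. The second returns a reaction energy of -54.6 kcal/mol at PBE0-D3(BJ)/def2-SVP//B3LYP-D3(BJ)/def2-SVP in the gas phase, in electronic energy, between the separate, relaxed molecules of the two sides. The third returns a reaction energy of -53.7 kcal/mol at ωB97X-D/6-311+G(d,p)//B3LYP-D3(BJ)/def2-SVP in the gas phase, in electronic energy, between the separate, relaxed molecules of the two sides.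

How far does each barrier lie from that of the optimisation level? Taking the single points in the same order, with B3LYP-D3(BJ)/def2-SVP as the reference, B3LYP/def2-SVP//B3LYP-D3(BJ)/def2-SVP gives a barrier, counted from the separated molecules, that is 4.8 kcal/mol higher, in electronic energy in the gas phase. Next, with B3LYP-D3(BJ)/def2-SVP as the reference, PBE0-D3(BJ)/def2-SVP//B3LYP-D3(BJ)/def2-SVP gives a barrier, counted from the separated molecules, that is 3.3 kcal/mol higher, in electronic energy in the gas phase. Finally, with B3LYP-D3(BJ)/def2-SVP as the reference, ωB97X-D/6-311+G(d,p)//B3LYP-D3(BJ)/def2-SVP gives a barrier, counted from the separated molecules, that is 9.3 kcal/mol higher, in electronic energy in the gas phase.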